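`C[C:8](C)=[O+:5][O-:6].[OH2:4]`

Two methyl groups sit on C8, the carbon of the carbonyl oxide `C[C:8](C)=[O+:5][O-:6]`, and O5 stands next to C8 with O6 at the end of the chain. The other molecule on the left is water, `[OH2:4]`, and the one molecule on the right is `C[C:8](C)([O:5][OH:6])[OH:4]`. The step drawn here, read from left to right, is an addition of the O-H bond of a single water or alcohol molecule across a carbonyl oxide, computed in the gas phase. On the left, C8 is double-bonded to O5, O5 carries a formal positive charge and O6 a formal negative charge. The water molecule brings O4, bonded to H4 and to a second hydrogen. On the product side, C8-O4 is a new bond and O6-H4 is a new bond. O4-H4 is lost, as H4 passes from O4 to O6. C8-O5 drops to a single bond. In the product, C8 carries the two methyl groups, a hydroxyl group and a hydroperoxy group, and neither O5 nor O6 has a formal charge. The comparison is of electronic energies in the gas phase; the two levels differ in how the energy is computed, not in the structures: the geometries are those of B3LYP-D3(BJ)/def2-SVP; a reaction energy is the difference between the separate, relaxed molecules of the two sides. From B3LYP/def2-SVP to B3LYP-D3(BJ)/def2-SVP this step's reaction energy goes from -41.4 kcal/mol to -44.1 kcal/mol: a shift of -2.7 kcal/mol. In this class, with 95 steps counted, the shift has a median of -4.5 kcal/mol, eight of ten from -6.9 kcal/mol to -2.8 kcal/mol; among those counted, this step lies over that span. For a further step of this class, its reaction energy at B3LYP/def2-SVP less 4.5 kcal/mol stands for the one at B3LYP-D3(BJ)/def2-SVP, give or take 2.4 kcal/mol, as far as that span reaches from the median; what the margin covers is the shift's spread among the counted steps, not the error of either level. Applied to this step, the rule turns -41.4 kcal/mol into -45.9 kcal/mol (less 4.5 kcal/mol); the calculation at B3LYP-D3(BJ)/def2-SVP has -44.1 kcal/mol, a gap of 1.8 kcal/mol, inside the margin; since the margin is the span's longer side, a step beyond the end nearer the median can still lie inside it.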